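The question asks how high the barriers are on the two ways in which `C#[N+][NH-]` can add across the triple bond of `C#Cc1ccc([N+](=O)[O-])cc1`, and whether the calculation separates them.

The open chain `[CH:9]#[N+:1][NH-:2]` runs C9, N1, N2. C9 bears one hydrogen, N1 bears the formal positive charge and no hydrogen, and N2 bears one hydrogen and the formal negative charge. The two ends of this chain, C9 and N2, are the atoms that can take up new bonds. The other molecule, `O=[N+]([O-])c1ccc([C:7]#[CH:6])cc1`, has its triple bond between C6 and C7. C6 bears one hydrogen, and C7 bears a benzene ring. The nitro group sits on no reacting atom; its nitrogen is bonded to the ring carbon para to the one that holds C7. The triple bond thus has two different ends, and each end of the chain can meet either of them. This is the fork.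

On the substituted carbon at carbon path, C9-C7 and N2-C6 form, giving `O=[N+]([O-])c1ccc(-[c:7]2[cH:9][n:1][nH:2][cH:6]2)cc1`. On the substituted carbon at nitrogen path, C9-C6 and N2-C7 form, giving `O=[N+]([O-])c1ccc(-[c:7]2[cH:6][cH:9][n:1][nH:2]2)cc1`. The names say which atom of the chain takes the ring-bearing carbon C7. That carbon ends up between C9 and C6 on the one path and between N2 and C6 on the other. In both paths two new bonds form in the same step, and the reacting atoms make a ring of five atoms at the transition state. The hydrogens on C9, C6 and N2 stay in place in both products.

The forecaster reasoned that the nitro group would pull electron density out of the triple bond. It reasoned that the filled orbital of the chain molecule would then meet the empty orbital of the other molecule. The forecaster expected the largest lobe of the filled orbital to lie on C9, and it expected the largest lobe of the empty orbital to lie on C6. The forecaster argued that pairing these two lobes would join C9 to C6 and would close N2 onto C7. The forecaster expected that the substituted carbon at nitrogen path would have the lower barrier.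

Energies are given in electronic energy at ωB97M-V/def2-TZVP//B3LYP-D3(BJ)/def2-SVP in the gas phase, unless something else is named, and a barrier is counted from the separated molecules. As to the two barriers, the blind forecast that the substituted carbon at nitrogen path would have the lower barrier does not hold: the barrier in electronic energy above the separated molecules at ωB97M-V/def2-TZVP//B3LYP-D3(BJ)/def2-SVP in the gas phase on the substituted carbon at nitrogen path, 7.7 kcal/mol, and that on the substituted carbon at carbon path, 8.7 kcal/mol, are about the same. For the gap between the paths, the barrier in electronic energy above the separated molecules at ωB97M-V/def2-TZVP//B3LYP-D3(BJ)/def2-SVP in the gas phase of the substituted carbon at carbon path and that of the substituted carbon at nitrogen path lie 0.9 kcal/mol apart, which counts as about the same. The substituted carbon at nitrogen path and the substituted carbon at carbon path lie too close to name a winner.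

The saddle points themselves come next, each with its two forming contacts. For the geometry, the calculation has 2.39 Å for C9-C7 and 2.29 Å for N2-C6 at the transition state of the substituted carbon at carbon path. The rival saddle point has 2.27 Å for C9-C6 and 2.55 Å for N2-C7 at the transition state of the substituted carbon at nitrogen path. Charges are IAO charges and bond orders are Wiberg bond orders in the IAO basis, at B3LYP-D3(BJ)/def2-SVP. As for where the saddle points stand along the reaction, the transition state is early in both paths.

Among the atoms that come from the chain molecule, the two paths are about the same in the charge on C9 and the charge on N2, all at the transition state. The carbons of the triple bond come next. Their computed values are C7 with a charge of -0.06 e at the transition state of the substituted carbon at carbon path and C6 with a charge of -0.18 e. Its counterpart has C7 with a charge of -0.03 e at the transition state of the substituted carbon at nitrogen path and C6 with a charge of -0.21 e.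

Beyond the saddle points, on the product side, the reaction energy in electronic energy between the separate, relaxed molecules of the two sides at ωB97M-V/def2-TZVP//B3LYP-D3(BJ)/def2-SVP in the gas phase on the substituted carbon at nitrogen path, -111.5 kcal/mol, and that on the substituted carbon at carbon path, -111.5 kcal/mol, are about the same. The geometries themselves come from another level, and there the barrier in electronic energy above the separated molecules at B3LYP-D3(BJ)/def2-SVP in the gas phase on the substituted carbon at carbon path, 5.9 kcal/mol, is higher than that on the substituted carbon at nitrogen path, 4.0 kcal/mol.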